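`Br[C:5](CCC/[CH:4]=[CH:9]/[CH:8]=[CH2:7])=[CH2:2]`

Start with what you can read off the drawing, all of you. What does C5 carry? A bromine atom, and C5 is also doubly bonded to C2, a methylene end. What lies next to C5 on its other side? Three methylene groups in a row, and they link C5 to C4. What does C4 open? A run of two conjugated double bonds: C4 is doubly bonded to C9, C9 is singly bonded to C8, and C8 is doubly bonded to C7, a second methylene end. C4, C9 and C8 each carry one hydrogen. Here is the step: `Br[C:5](CCC/[CH:4]=[CH:9]/[CH:8]=[CH2:7])=[CH2:2]>>Br[C@@:5]12CCC[C@H:4]1[CH:9]=[CH:8][CH2:7][CH2:2]2`.

As drawn, from left to right, this step is an intramolecular Diels-Alder reaction.

Now read across the arrow, atom by atom. Two bonds form: C7-C2 and C4-C5. C8-C9 rises to a double bond, and C7-C8, C9-C4 and C2-C5 each drops to a single bond. The bromine stays on C5. Look at the right-hand side as a whole and you find a five-membered ring fused to a six-membered ring, and the six-membered ring has one double bond in it.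

You need two conventions for everything with a number on it. Here the level is B3LYP-D3(BJ)/def2-SVP in the gas phase, energies are told in electronic energy and a barrier is measured from the minimum at the reactant end of the path, save where something else is named. The bond orders are of Wiberg's kind, in the IAO basis.

Now keep your eyes on the pairs C7, C2 and C4, C5 as you walk along the path. In the calculation, the point at 26% of the stretch of the path in which the bonds change has an electronic energy at B3LYP-D3(BJ)/def2-SVP in the gas phase of 15.9 kcal/mol above the minimum at the reactant end of the path, with 2.43 Å for C7-C2 (bond order 0.17), 2.47 Å for C4-C5 (0.13).

Where does the transition state lie? The transition state is reached at 45% of the stretch of the path in which the bonds change.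

How high does it stand? The calculation finds a barrier that comes to 20.1 kcal/mol in electronic energy above the minimum at the reactant end of the path at B3LYP-D3(BJ)/def2-SVP in the gas phase, and beside it stands a barrier that comes to 24.4 kcal/mol in electronic energy above the minimum at the reactant end of the path at ωB97M-V/def2-TZVP//B3LYP-D3(BJ)/def2-SVP in the gas phase.

How far have the two forming bonds changed by then? The two forming bonds have made 36% of their change in bond order at the transition state, on average: by that measure (under 40% early, over 60% late) it is early; where it lies on the way, in per cent of the stretch, is another measure. The path runs in one stage.

What do C7-C2 and C4-C5 look like on the other side of the saddle point? The point at 74% of the stretch of the path in which the bonds change has an electronic energy at B3LYP-D3(BJ)/def2-SVP in the gas phase of 4.4 kcal/mol above the minimum at the reactant end of the path, with 1.87 Å for C7-C2 (bond order 0.84), 1.98 Å for C4-C5 (0.71). The point at 74% of that stretch is not the path's end: its energy stands 41.1 kcal/mol above the minimum at the product end of the path. For the whole step the calculation finds a reaction energy of -36.7 kcal/mol in electronic energy between the minima at the two ends of the path at B3LYP-D3(BJ)/def2-SVP in the gas phase.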